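`F[C:4]([CH:8]=[CH2:7])=[CH2:6].C[C:3]#[C:1]C#N`

The ring of reacting atoms at the saddle point has six members, C1, C3, C6, C4, C8 and C7, in the step `F[C:4]([CH:8]=[CH2:7])=[CH2:6].C[C:3]#[C:1]C#N>>C[C:3]1=[C:1](C#N)[CH2:7][CH:8]=[C:4](F)[CH2:6]1`. As drawn, from left to right, this step is a Diels-Alder reaction with an alkyne as the dienophile. The diene carries fluorine on C4 and ends in two methylene carbons, C6 and C7; the alkyne carries a methyl group on C3 and the cyano group on C1. Two bonds form, C7-C1 and C6-C3, and a six-membered ring closes. C7-C8 and C4-C6 each drop to a single bond, C8-C4 rises to a double bond, and C1-C3, a triple bond in the alkyne, stands as a double bond in the product. The saddle point and the minima on both sides were optimised at B3LYP-D3(BJ)/def2-SVP, and each other level named here is a single point on those same structures. How high is the barrier of this step, what is its reaction energy, and how far do these numbers differ from one level to the next?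

The setting, unless another is named: electronic energy, B3LYP-D3(BJ)/def2-SVP, the gas phase, with a barrier measured from the separated molecules. The calculation gives the step a barrier of 18.5 kcal/mol at B3LYP-D3(BJ)/def2-SVP in the gas phase, in electronic energy, above the separated molecules. Beside it stands a -62.8 kcal/mol reaction energy at B3LYP-D3(BJ)/def2-SVP in the gas phase, in electronic energy, between the separate, relaxed molecules of the two sides.

The functional stays for the next single point, and the basis set changes. This single point yields a barrier of 20.5 kcal/mol at B3LYP-D3(BJ)/def2-TZVP//B3LYP-D3(BJ)/def2-SVP in the gas phase, in electronic energy, above the separated molecules, alongside a -56.8 kcal/mol reaction energy at B3LYP-D3(BJ)/def2-TZVP//B3LYP-D3(BJ)/def2-SVP in the gas phase, in electronic energy, between the separate, relaxed molecules of the two sides. From B3LYP-D3(BJ)/def2-SVP to B3LYP-D3(BJ)/def2-TZVP//B3LYP-D3(BJ)/def2-SVP the barrier, counted from the separated molecules, rises by 2.0 kcal/mol; both barriers are in electronic energy in the gas phase.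

Another functional comes in on that same basis set. Here the step has a barrier of 18.2 kcal/mol at PBE0-D3(BJ)/def2-TZVP//B3LYP-D3(BJ)/def2-SVP in the gas phase, in electronic energy, above the separated molecules, alongside a -68.4 kcal/mol reaction energy at PBE0-D3(BJ)/def2-TZVP//B3LYP-D3(BJ)/def2-SVP in the gas phase, in electronic energy, between the separate, relaxed molecules of the two sides. From B3LYP-D3(BJ)/def2-SVP to PBE0-D3(BJ)/def2-TZVP//B3LYP-D3(BJ)/def2-SVP the barrier, counted from the separated molecules, moves by 0.3 kcal/mol: the two values count as about the same; both barriers are in electronic energy in the gas phase.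

Two levels then share one functional and differ in basis set. The first of them carries a barrier of 21.0 kcal/mol at M06-2X/6-31G(d)//B3LYP-D3(BJ)/def2-SVP in the gas phase, in electronic energy, above the separated molecules, alongside a -66.6 kcal/mol reaction energy at M06-2X/6-31G(d)//B3LYP-D3(BJ)/def2-SVP in the gas phase, in electronic energy, between the separate, relaxed molecules of the two sides. From B3LYP-D3(BJ)/def2-SVP to M06-2X/6-31G(d)//B3LYP-D3(BJ)/def2-SVP the barrier, counted from the separated molecules, rises by 2.5 kcal/mol; both barriers are in electronic energy in the gas phase. The second carries a barrier of 22.4 kcal/mol at M06-2X/6-311+G(d,p)//B3LYP-D3(BJ)/def2-SVP in the gas phase, in electronic energy, above the separated molecules, alongside a -62.0 kcal/mol reaction energy at M06-2X/6-311+G(d,p)//B3LYP-D3(BJ)/def2-SVP in the gas phase, in electronic energy, between the separate, relaxed molecules of the two sides. From B3LYP-D3(BJ)/def2-SVP to M06-2X/6-311+G(d,p)//B3LYP-D3(BJ)/def2-SVP the barrier, counted from the separated molecules, rises by 3.9 kcal/mol; both barriers are in electronic energy in the gas phase.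

The remaining level keeps the basis set of the optimisation and changes the functional. On the same structures it assigns the step a barrier of 22.3 kcal/mol at ωB97X-D/def2-SVP//B3LYP-D3(BJ)/def2-SVP in the gas phase, in electronic energy, above the separated molecules, alongside a -70.1 kcal/mol reaction energy at ωB97X-D/def2-SVP//B3LYP-D3(BJ)/def2-SVP in the gas phase, in electronic energy, between the separate, relaxed molecules of the two sides. From B3LYP-D3(BJ)/def2-SVP to ωB97X-D/def2-SVP//B3LYP-D3(BJ)/def2-SVP the barrier, counted from the separated molecules, rises by 3.8 kcal/mol; both barriers are in electronic energy in the gas phase.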